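What happens to the atoms and bonds of the step drawn here, and what margin belongs to a further step of its class? In the alkyne `CC(C)(OC(F)(F)F)[C:9]#[CH:2]`, the carbon C9 is bonded to a carbon that bears two methyl groups and a trifluoromethoxy group, and the other alkyne carbon, C2, bears one hydrogen. In the second molecule, `C1CO[BH:3]O1`, B3 is bonded to H3 and to two oxygens. This molecule is a five-membered ring of one boron atom, two oxygen atoms and two methylene carbons. The step as a whole reads `CC(C)(OC(F)(F)F)[C:9]#[CH:2].C1CO[BH:3]O1>>CC(C)(OC(F)(F)F)/[CH:9]=[CH:2]/[B:3]1OCCO1`. As drawn, from left to right, this step is a hydroboration of an alkyne by a free monomeric borane, boron and hydrogen adding to one side over four centres.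

The product side holds one molecule, `CC(C)(OC(F)(F)F)/[CH:9]=[CH:2]/[B:3]1OCCO1`, an alkene with the boron ring at one end and the substituted carbon at the other. Two bonds are new there: C2-B3 joins the end carbon of the former alkyne to boron, and C9-H3 places a hydrogen on the inner carbon. One bond is gone: B3-H3 breaks, and H3 passes from B3 to C9. C2-C9 is a triple bond on the left of the arrow and a double bond on the right. In the product, C2 bears its original hydrogen, B3 and C9. C9 bears the former H3, C2 and the carbon with the two methyl groups and the trifluoromethoxy group. B3 bears C2 and the two ring oxygens.

A reaction energy is the difference between the separate, relaxed molecules of the two sides; electronic energies in the gas phase are used throughout; one set of geometries, optimised at B3LYP-D3(BJ)/def2-SVP, serves both levels. From B3LYP/def2-SVP to B3LYP-D3(BJ)/def2-SVP this step's reaction energy goes from -51.4 kcal/mol to -55.9 kcal/mol: a shift of -4.5 kcal/mol. For this class (155 counted steps), the median shift is -5.3 kcal/mol, with eight of ten between -7.7 kcal/mol and -4.1 kcal/mol; this step is among those counted and lies inside that span. For a further step in this class, take 5.3 kcal/mol off the value at B3LYP/def2-SVP, and the result estimates that step's reaction energy at B3LYP-D3(BJ)/def2-SVP, with a margin of 2.4 kcal/mol, that span's farthest reach from its median; what the margin covers is the shift's spread among the counted steps, not the error of either level. Applied to this step, the rule turns -51.4 kcal/mol into -56.7 kcal/mol (less 5.3 kcal/mol); the calculation at B3LYP-D3(BJ)/def2-SVP has -55.9 kcal/mol, 0.8 kcal/mol away, inside the margin; taken over unchanged, the value at B3LYP/def2-SVP would lie 4.5 kcal/mol from the one at B3LYP-D3(BJ)/def2-SVP.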